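The azide `N#CC[N:6]=[N+:3]=[N-:9]` and the alkyne `CCOC(=O)C[C:4]#[CH:8]` each carry their functional group one methylene away from the reacting atoms. In the azide, a methylene joins the cyano group to N6, the substituted nitrogen at one end of the chain of N6, N3 and N9, and N9 at the other end bears no substituent. In the alkyne, C8 is the terminal carbon and bears hydrogen, while C4 bears the methylene that leads to the ester group.

Each end of the azide can meet either end of the triple bond, and the reaction forks there. Along the substituted carbon at terminal nitrogen path, drawn as `N#CC[N:6]=[N+:3]=[N-:9].CCOC(=O)C[C:4]#[CH:8]>>CCOC(=O)C[c:4]1[n:9][n:3][n:6](CC#N)[cH:8]1`, N6-C8 and N9-C4 form. Along the substituted carbon at substituted nitrogen path, drawn as `N#CC[N:6]=[N+:3]=[N-:9].CCOC(=O)C[C:4]#[CH:8]>>CCOC(=O)C[c:4]1[n:6](CC#N)[n:3][n:9][cH:8]1`, N6-C4 and N9-C8 form. Each product, `CCOC(=O)C[c:4]1[cH:8][n:6](CC#N)[n:3][n:9]1` on the one path and `CCOC(=O)C[c:4]1[cH:8][n:9][n:3][n:6]1CC#N` on the other, holds a five-membered ring of three nitrogens and two carbons. The products differ in the placing of the two methylene arms: the ring atoms N6 and C4 that bear them are separated by C8 in the product of the terminal nitrogen path and are directly bonded in the product of the other.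

From the structures the forecaster reasoned that the ester group would act only by a mild inductive pull through its methylene. It reasoned that the occupied frontier orbital of the alkyne would have its larger amplitude on C8. The forecaster thought that the cyano group would make the azide a somewhat better acceptor. The forecaster mistook N6 for the azide's acceptor end, which is in fact the terminal nitrogen N9, and so expected that the alkyne as donor at C8 and the azide as acceptor at N6 would favour the bond between N6 and C8. The forecaster argued that the methylene arms on N6 and C4 would be forced side by side on the other path. The forecaster judged that neither bias would be large. The forecaster expected that the substituted carbon at terminal nitrogen path would have the lower barrier by a modest margin.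

Here the level is ωB97M-V/def2-TZVP//B3LYP-D3(BJ)/def2-SVP in the gas phase, energies are told in electronic energy and a barrier is measured from the separated molecules, save where something else is named. On the relative position of the two paths, the blind forecast that the substituted carbon at terminal nitrogen path would have the lower barrier does not hold: the barrier in electronic energy above the separated molecules at ωB97M-V/def2-TZVP//B3LYP-D3(BJ)/def2-SVP in the gas phase on the substituted carbon at terminal nitrogen path, 19.0 kcal/mol, is higher than that on the substituted carbon at substituted nitrogen path, 15.2 kcal/mol. The blind forecast of 1.5 kcal/mol for the gap by which the substituted carbon at terminal nitrogen path would lie below the other, both barriers taken in electronic energy above the separated molecules at ωB97M-V/def2-TZVP//B3LYP-D3(BJ)/def2-SVP in the gas phase, came out 5.3 kcal/mol too large.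

How far apart do the two paths stand? In the calculation, the barrier in electronic energy above the separated molecules at ωB97M-V/def2-TZVP//B3LYP-D3(BJ)/def2-SVP in the gas phase of the substituted carbon at terminal nitrogen path lies 3.8 kcal/mol above that of the substituted carbon at substituted nitrogen path. The substituted carbon at substituted nitrogen path is favoured over the substituted carbon at terminal nitrogen path, of the paths computed.

The two saddle points come next, taken one at a time. By bond order is meant the Wiberg bond order in the IAO basis, at B3LYP-D3(BJ)/def2-SVP. For the two forming bonds of the path to `CCOC(=O)C[c:4]1[cH:8][n:6](CC#N)[n:3][n:9]1`, the optimised distances compare as follows: N6-C8 at the transition state of the substituted carbon at terminal nitrogen path, 2.21 Å, and N9-C4, 2.19 Å, are about the same. In terms of bond order, N6-C8 has covered 21% of the way to its product bond order at the transition state of the substituted carbon at terminal nitrogen path, and N9-C4 has covered 21% of the way to its product bond order. N9-C4 and N6-C8 are about equally far along at the transition state of the substituted carbon at terminal nitrogen path.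

The path to `CCOC(=O)C[c:4]1[cH:8][n:9][n:3][n:6]1CC#N` has its own pair of distances: N9-C8 at the transition state of the substituted carbon at substituted nitrogen path, 2.11 Å, is shorter than N6-C4, 2.25 Å. Its bond orders give a further measure: N6-C4 has covered 20% of the way to its product bond order at the transition state of the substituted carbon at substituted nitrogen path, and N9-C8 has covered 24% of the way to its product bond order. Placed along the reaction coordinate, the transition state is early in both paths.

The two products can be set side by side as well: the reaction energy in electronic energy between the separate, relaxed molecules of the two sides at ωB97M-V/def2-TZVP//B3LYP-D3(BJ)/def2-SVP in the gas phase on the substituted carbon at terminal nitrogen path, -76.7 kcal/mol, is higher than that on the substituted carbon at substituted nitrogen path, -78.5 kcal/mol.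

A second set of barriers comes from the geometry optimisation itself: the barrier in electronic energy above the separated molecules at B3LYP-D3(BJ)/def2-SVP in the gas phase on the substituted carbon at substituted nitrogen path, 8.1 kcal/mol, is lower than that on the substituted carbon at terminal nitrogen path, 13.3 kcal/mol.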